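Which bonds have to be made and which broken, label by label, in `CC[C:1](C)=[C:5]=O.O=[C:4]=[CH:7]Br>>CC[C@:1]1(C)[C:5](=O)[C@@H:7](Br)[C:4]1=O`?

The step drawn here, read from left to right, is a [2+2] cycloaddition of two ketenes to a cyclobutane-1,3-dione.

What does each molecule bring to the step? The left-hand molecule, `CC[C:1](C)=[C:5]=O`, is ethylmethylketene. Its C1 bears an ethyl group and a methyl group and is doubly bonded to C5, and C5 carries a carbonyl oxygen as its other partner. The right-hand molecule, `O=[C:4]=[CH:7]Br`, is bromoketene. Its C7 bears one hydrogen and one bromine and is doubly bonded to C4, and C4 carries the carbonyl oxygen of that molecule.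

Which atoms are joined? The new bonds are C1-C4 and C5-C7. Each of them links the carbonyl carbon of one molecule to the substituted carbon of the other.

What becomes of the double bonds between carbons? C1-C5 drops to a single bond, and C7-C4 drops to a single bond. Neither of them is broken, so the step as drawn has two bonds that form and none that breaks. Nothing leaves either molecule: the product holds every atom of both.

What is new in the product, `CC[C@:1]1(C)[C:5](=O)[C@@H:7](Br)[C:4]1=O`? A four-membered ring of carbon atoms now stands there, closed by the two new bonds. C1 bears its ethyl and methyl groups and two ring bonds, C7 bears its hydrogen and bromine and two ring bonds, and C5 and C4 are ketone carbons. C1 and C7 are both stereocentres, each drawn with a defined configuration.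

The geometries come from B3LYP-D3(BJ)/def2-SVP; the barriers, electronic energies in the gas phase, count from the separated molecules.

-6.9 kcal/mol: by so much this step's barrier moves from B3LYP/def2-SVP, 12.6 kcal/mol, to B3LYP-D3(BJ)/def2-SVP, 5.7 kcal/mol.

Among the 99 steps of its class computed alike the median move is -6.1 kcal/mol; between -8.0 kcal/mol and -4.8 kcal/mol lie eight of ten: this step lies inside that span.

The barrier at B3LYP/def2-SVP with the class's median added came within 1.9 kcal/mol of the barrier at B3LYP-D3(BJ)/def2-SVP in eight of ten or more of these steps: allow for as much on a next step of the class.

On this step itself 12.6 kcal/mol with the median added gives 6.5 kcal/mol, 0.8 kcal/mol from the 5.7 kcal/mol at B3LYP-D3(BJ)/def2-SVP: within that allowance.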